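Notes to self on the hydrogen shift in `CC#CC=O`, written so that I can follow them again later. What the forecaster could see: the two drawn structures, the list of bonds that change, the level and the medium. What it could not see: any energy, any length, any bond order from the calculation.

Structures as drawn. The whole step is `C[C:5]#[C:9][CH:4]=O>>C[CH:5]=[C:9]=[C:4]=O`. The reactant has a methyl group on C5, a triple bond between C5 and C9, and C9 joined to the aldehyde carbon C4, which carries H4 and the oxygen. In the product `C[CH:5]=[C:9]=[C:4]=O` the former H4 sits on C5, and C5, C9, C4 and the oxygen make one chain of cumulated double bonds. So C4-H4 breaks and C5-H4 forms. C5-C9 is drawn triple on the left and double on the right; C9-C4 is drawn single on the left and double on the right. The carbons C4 and C5 are not bonded to each other: C9 stands between them. The reacting atoms H4, C4, C9 and C5 form a ring of four atoms at the transition state.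

Now the forecast. The forecaster reasoned that a hydrogen bridging two carbons with no bond between them should have a hard crossing. It thought the four-membered arrangement would be costly, and it thought that turning the triple bond into part of a cumulene while the carbonyl end reorganises would give no help at the crossing. The forecaster judged the aldehyde bond to hydrogen to be fairly strong, and it judged the alkyne carbon to be a poor place to receive a hydrogen coming from the side. From all this one would expect a very high barrier. On geometry, the forecaster pictured H4 roughly midway between C4 and C5, and it expected both partial bonds to be stretched beyond ordinary lengths. It guessed that the breaking bond would be marginally the longer of the two, because it thought C5 the better host for the hydrogen. The forecaster assumed reactant and product to lie close in energy, so it expected a central transition state.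

Now the calculation, geometry before energy. For the new bond the optimised saddle point has a C5-H4 distance of 1.55 Å at the transition state, against a C5-H4 distance of 1.10 Å at the product end of the path. On that length: the blind forecast of 1.38 Å for C5-H4 at the transition state came out 0.17 Å too short. The old bond starts from a C4-H4 distance of 1.12 Å at the reactant end of the path, and the saddle point shows a C4-H4 distance of 1.31 Å at the transition state. The forecast of 1.40 Å for C4-H4 came out 0.09 Å too long, which counts as a hit. Side by side, C4-H4 at the transition state, 1.31 Å, is shorter than C5-H4, 1.55 Å. So the guess that the breaking bond would be marginally the longer of the two does not hold.

Next question: how high is the crossing? Convention for my own later reading: barriers are counted from the minimum at the reactant end of the path; unless something else is named they are given in electronic energy, in the gas phase, at ωB97M-V/def2-TZVP//B3LYP-D3(BJ)/def2-SVP. I want the spread over the functionals written down once, all on the same geometries. In full, on the geometries optimised at B3LYP-D3(BJ)/def2-SVP, the saddle point's and those of the minima on both sides, the barrier in electronic energy above the minimum at the reactant end of the path in the gas phase comes to 79.2 kcal/mol at B3LYP-D3(BJ)/def2-SVP, 78.6 kcal/mol at M06-2X/def2-TZVP and 76.8 kcal/mol at ωB97M-V/def2-TZVP. As for the height, the blind forecast of 72.0 kcal/mol for the barrier in electronic energy above the minimum at the reactant end of the path at ωB97M-V/def2-TZVP//B3LYP-D3(BJ)/def2-SVP in the gas phase came out 4.8 kcal/mol too low. The two ends of the path are separated by a reaction energy of -0.3 kcal/mol in electronic energy between the minima at the two ends of the path at ωB97M-V/def2-TZVP//B3LYP-D3(BJ)/def2-SVP in the gas phase.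

Last question: where along the change of bonding does the saddle point lie? A note on definitions: bond orders are Wiberg bond orders in the IAO basis and charges are IAO charges, at B3LYP-D3(BJ)/def2-SVP. The two bonds to hydrogen appear as C4-H4 with a bond order of 0.52 at the transition state and C5-H4 with a bond order of 0.23. The carbon chain has C5-C9 with a bond order of 1.87 and C9-C4 with a bond order of 1.07. Counted as progress, C4-H4 has made 43% of its change in bond order, and C5-H4 has made 24% of its change in bond order. In the calculation, at the transition state, C5-H4 is less advanced than C4-H4. For the pair, the two forming and breaking bonds have made 33% of their change in bond order on average at the transition state. About the path as a whole, along the path the bonds change in one stage. Regarding the position of the saddle point, the blind forecast that the transition state would be central does not hold: the saddle point is early.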